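Put your calculators away and read this step from the structures alone: `COC(=O)c1ccc(/[N:5]=[CH:9]/[C:1](C(F)(F)F)=[N+:7]=[N-:6])cc1>>COC(=O)c1ccc(-[n:5]2[cH:9][c:1](C(F)(F)F)[n:7][n:6]2)cc1`.

What comes to mind at a glance? The forecaster thought that the lone pair of N5 would swing onto N6 and close a ring. The step drawn here, read from left to right, is a ring closure of an alpha-diazoimine to a 1,2,3-triazole.

Read the left side with me. N5 carries the aryl ring with its para ester group and is double-bonded to C9, while C1 carries the trifluoromethyl group and the diazo unit of N7 and N6. Follow the chain from N5 through C9 and C1 to N7 and N6: its two ends are the atoms that must meet. On the right side you see a five-membered ring. The new bond is N5-N6.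

What should that closure cost? The forecaster assumed that the lone pair of N5 already stood on the side of the diazo group, so that closure should need no prior isomerization. The forecaster reasoned that the trifluoromethyl group would pull electron density out of the diazo unit and, mistakenly, that this would make N6 a less willing partner, when such a pull makes N6, the atom that accepts the lone pair, more electrophilic. It argued that the aryl ring and its ester would draw on the lone pair of N5 and make that nitrogen a weaker attacker. The forecaster also expected a small penalty from the aryl ring twisting during the closure. The forecaster judged that neither effect would be large, and it expected them to raise the barrier somewhat.

And the transition state? The forecaster reasoned that a closure releasing so much energy should reach its saddle point early. The forecaster pictured the two ends with their overlap only beginning, and it expected N5-N6 to stay long at that point.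

Now you turn to the calculation. The level is ωB97M-V/def2-TZVP//B3LYP-D3(BJ)/def2-SVP in the gas phase, the energies are given in electronic energy and a barrier is counted from the minimum at the reactant end of the path, unless something else is named. The ring closure comes with a reaction energy of -23.5 kcal/mol between the minima at the two ends of the path, in electronic energy at ωB97M-V/def2-TZVP//B3LYP-D3(BJ)/def2-SVP in the gas phase. The saddle point on the way has a single imaginary frequency of 150i cm-1. How high is the climb? The computed answer is an 8.6 kcal/mol barrier above the minimum at the reactant end of the path, in electronic energy at ωB97M-V/def2-TZVP//B3LYP-D3(BJ)/def2-SVP in the gas phase. The blind forecast of 14.0 kcal/mol for the barrier in electronic energy above the minimum at the reactant end of the path at ωB97M-V/def2-TZVP//B3LYP-D3(BJ)/def2-SVP in the gas phase proved 5.4 kcal/mol too high.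

Next, look at the new bond. The optimised structure has N5-N6 at 2.33 Å at the transition state. The forecast of 2.08 Å for N5-N6 proved 0.25 Å too short. For scale, set beside it N5-N6 at 1.36 Å at the product end of the path.

How far has the electron reorganisation gone by then? The charges are IAO charges and the bond orders are of Wiberg's kind, in the IAO basis, at B3LYP-D3(BJ)/def2-SVP. For the nitrogen with the aryl ring, the path runs from a charge of -0.29 e on N5 at the reactant end of the path to a charge of -0.25 e on N5 at the transition state. For the terminal nitrogen, it runs from a charge of -0.02 e on N6 at the reactant end of the path to a charge of 0.00 e on N6 at the transition state.

Now take the bonds themselves. The new link stands as N5-N6 with a bond order of 0.28, and N5-N6 has made 19% of its change in bond order. Around the chain you find C9-C1 with a bond order of 1.19, N5-C9 with a bond order of 1.68 and N7-N6 with a bond order of 2.27.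

So where on the path does the saddle point lie? The blind forecast that the transition state would be early holds: the saddle point is early.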